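Which bonds have to be made and which broken, label by label, in `Br/[CH:9]=[CH:5]/[CH:8]=[CH2:4].O=C1C=CC(=O)[CH:2]=[C:6]1F>>O=C1C=CC(=O)[C@H:2]2[C@@H:9](Br)[CH:5]=[CH:8][CH2:4][C@@:6]12F`? As drawn, from left to right, this step is a Diels-Alder reaction.

Two bonds form, C4-C6 and C9-C2, and none breaks outright. C4-C8 drops to a single bond, C5-C9 drops to a single bond and C6-C2 drops to a single bond. C8-C5 rises to a double bond.

What are the two molecules? The diene `[CH2:4]=[CH:8]/[CH:5]=[CH:9]/Br` is an open chain of four carbons, in the order C4, C8, C5, C9. C4 is a methylene end with two hydrogens. C9 bears one hydrogen and a bromine, and across the C5-C9 double bond the bromine stands trans to C8. C8 and C5 each bear one hydrogen. The quinone `O=C1C=CC(=O)C(F)=C1` is a six-membered ring with two carbonyl groups at opposite positions, two carbon-carbon double bonds and one fluorine.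

What sits at the reacting double bond of the quinone? C6-C2 is that bond. C6 bears the fluorine and C2 a hydrogen, and each is bonded to a carbonyl carbon. The other carbon-carbon double bond of the ring lies between unlabelled carbons and stays as drawn.

Which end meets which? The methylene end C4 bonds to the fluorine-bearing C6, and the bromine-bearing C9 bonds to C2. At the saddle point the reacting atoms form a ring of six atoms, and this transition state is endo.

What is new in the product `O=C1C=CC(=O)[C@:6]2(F)[CH2:4][CH:8]=[CH:5][C@H:9](Br)[C@H:2]12`? It has a new six-membered carbon ring, fused along C6-C2 to the ring with the two carbonyl groups. C6 now bears the fluorine and three bonds to carbon, and C2, C6 and C9 are stereocentres as drawn.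

Barriers from the separated molecules, in electronic energy, in the gas phase, on geometries optimised at B3LYP-D3(BJ)/def2-SVP.

From B3LYP-D3(BJ)/def2-SVP to ωB97M-V/def2-TZVP this step's barrier goes from 9.7 kcal/mol to 16.7 kcal/mol: by +7.0 kcal/mol. Among the 3,831 steps of its class computed alike the median move is +6.7 kcal/mol; between +4.2 kcal/mol and +8.0 kcal/mol lie eight of ten: this step lies inside that span. In eight of ten or more of these steps the class's median, added to the barrier at B3LYP-D3(BJ)/def2-SVP, gave the barrier at ωB97M-V/def2-TZVP to within 2.5 kcal/mol: on a next step of the class computed alike allow for that much. For this step the sum is 16.4 kcal/mol and the barrier at ωB97M-V/def2-TZVP 16.7 kcal/mol: 0.3 kcal/mol apart, within the allowance.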